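How far along its path does the saddle point of this step lie, how does that go with the reaction energy, and does this step go with its class?

At the reactant end of the path no bond has started to change, and the structures stand as drawn: `CC[C:1]#[N+:3][N-:6]C.Cl[C:5]#[CH:9]>>CC[c:1]1[n:3][n:6](C)[cH:9][c:5]1Cl`. As drawn, from left to right, this step is a 1,3-dipolar cycloaddition of a nitrile imine to an alkyne.

The molecule on the left is the nitrile imine `CC[C:1]#[N+:3][N-:6]C`. Its reacting chain runs C1, N3, N6. C1 is joined to N3 by a triple bond as drawn, and N3 is joined to N6 by a single bond. N3 carries a positive formal charge and N6 a negative one. The molecule on the right is the alkyne `[CH:9]#[C:5]Cl`, in which C5 and C9 are joined by a triple bond as drawn.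

Now the groups at these atoms. C1 bears an ethyl group, so the methylene carbon of that group is the neighbour of C1. N3 bears no group: its two neighbours are C1 and N6. N6 bears a methyl group. On the alkyne, C5 bears a chlorine atom and C9 a hydrogen atom, so the alkyne is a terminal one with chlorine at its other end.

Two bonds form, and no bond breaks. C1-C5 forms, a new carbon-carbon bond between the carbon that bears the ethyl group and the carbon that bears chlorine. N6-C9 forms, a new bond between the nitrogen that bears the methyl group and the carbon that bears hydrogen. C1-N3 and C5-C9 both stay in place, each drawn as a triple bond on the left and as a ring bond on the right, and each goes down in bond order between the two ends.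

The product is `CC[c:1]1[n:3][n:6](C)[cH:9][c:5]1Cl`, drawn without formal charges. It holds a five-membered ring, and read round that ring the atoms are C1, N3, N6, C9 and C5. The ethyl group stays on C1, the methyl group on N6, the hydrogen atom on C9 and the chlorine atom on C5.

A bond's progress is the share made of its change in Wiberg bond order from end to end of the path; the energies, electronic, in the gas phase, at B3LYP-D3(BJ)/def2-SVP, count from the complex of the two partners. 10.4 kcal/mol is the barrier, -110.1 kcal/mol the reaction energy. The saddle point has C1-C5 at 2.38 Å (bond order 0.20) and N6-C9 at 2.46 Å (bond order 0.18). 14%: so far, on the mean, the two forming bonds have come at the saddle point; over 149 steps of the class, computed alike, the median is 15%, and the middle eight tenths run from 13% to 17%: this step lies at the lower edge of that span, within a point of its end. Up to a reaction energy of -107.9 kcal/mol, their median, these steps make up the more downhill half, with saddle points at a median of 14%; the other half at 16%: 2 points apart, the more downhill half the less far along, but step by step the tie is weak (a correlation of +0.44 between reaction energy and progress; under +0.50): in this class the two halves do not part clearly; this step is of the more downhill half. Three classes, computed alike and ordered by their median reaction energies, each with that median and, behind it, the median of how far the bonds have come at its saddle points: this step's class, 149 steps: -107.9 kcal/mol, 15%; a 4 pi electrocyclic ring closure of a pentadienyl cation, 43 steps: -19.5 kcal/mol, 29%; a [2+2] cycloreversion of a cyclobutanone to a ketene and an alkene, 32 steps: +22.7 kcal/mol, 52%. On a next step of this step's class allow for 2 points to either side of the class's median: eight of ten or more of its steps lie within that.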